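`[CH:6]#[N+:4][CH2-:9].C1C[CH:2]=[CH:1]O1>>C1C[C@@H:2]2[CH:6]=[N:4][CH2:9][C@@H:1]2O1`

`C[C:6]#[N+:4][CH2-:9].C1C[CH:2]=[CH:1]O1>>C[C:6]1=[N:4][CH2:9][C@@H:1]2OCC[C@H:2]12`

Each of the two reactions drawn here, read from left to right, is a 1,3-dipolar cycloaddition of a nitrile ylide to an alkene.

The single change between the two structures is the group on C6: a hydrogen atom in the hydrogen member, a methyl group in the methyl member. That group sits directly on a reacting atom, one that gains a bond. In both members the ylide is a three-atom chain: C6 is triple-bonded to N4, which bears a formal positive charge, and N4 is joined to C9, a methylene carbon with a formal negative charge. The partner is the same in both, a dihydrofuran, a ring of four carbons and one oxygen whose double bond joins C2 to C1, with C1 bonded to the oxygen. Two bonds form, C6-C2 and C9-C1; none breaks, and C2-C1 drops to a single bond. Each product is a fused bicycle: the ring holding the oxygen and a new ring of C6, N4, C9, C1 and C2, with a double bond between C6 and N4.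

For either member a barrier is the height above the separated molecules; no structure is optimised anew in the solvent model: the geometries are the gas-phase ones; gaps of 1.0 kcal/mol or less are left uncalled; electronic energy and the level B3LYP-D3(BJ)/def2-SVP apply to every barrier here.

In the gas phase the calculation gives 7.5 kcal/mol for the hydrogen member and 6.1 kcal/mol for the methyl member; between the two lies a gap of 1.4 kcal/mol, the methyl member being the lower.

The hydrogen member's barrier stands at 9.9 kcal/mol and the methyl member's at 7.8 kcal/mol in a conductor-like polarizable continuum model of acetonitrile; between the two lies a gap of 2.1 kcal/mol, the methyl member being the lower.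

The barriers move by +2.4 kcal/mol for the hydrogen member and by +1.7 kcal/mol for the methyl member between the gas phase and the conductor-like model of acetonitrile; the gap, the methyl member's barrier less the hydrogen member's, goes from -1.4 kcal/mol to -2.1 kcal/mol: a move of 0.7 kcal/mol.

With 128 pairs of 130 reactions of this class counted, a single barrier moves by a median of 2.0 kcal/mol, the gap of a pair by a median of 0.5 kcal/mol, signs left aside; eight of ten gaps stay within 1.0 kcal/mol; of the 94 pairs whose gap is called in the gas phase, the order in the conductor-like model of acetonitrile is the same in 87, the reverse in none and too close to call in 7; this pair is among those counted.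

When a further pair of the class is taken up, the gap in the conductor-like model of acetonitrile is estimated as the gap in the gas phase, plus or minus 1.0 kcal/mol in eight cases of ten; a single barrier is another matter: its median move, 2.0 kcal/mol, is at least twice the gap's, 0.5 kcal/mol; these numbers are on the change of medium alone, not on how true the continuum model is.

Worked on this pair: a move of 0.7 kcal/mol, within the allowance of 1.0 kcal/mol; and the order stands: the lower barrier is the methyl member's in the gas phase and in the conductor-like model of acetonitrile.

How often such an estimate holds was counted on some computed cases of the class; for further cases it may hold less often.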